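The groups beside the reacting atoms can be read off the drawing: `COC(=O)[C:6]([C:3](C(OC)OC)=[CH2:2])=[N+:5]=[N-:8]>>COC(=O)[C:6]1=[C:3](C(OC)OC)[CH2:2][N:8]=[N:5]1`. As drawn, from left to right, this step is a 1,5-electrocyclisation of a vinyldiazo compound to a 3H-pyrazole. In the reactant, the diazo carbon C6 bears the ester group and is bonded to C3. C3 bears the dimethoxymethyl group, whose central carbon holds two methoxy groups, and it is doubly bonded to C2, a methylene end with two hydrogens and no other substituent. The diazo unit runs from C6 through N5, which has a formal positive charge, to the terminal N8, which has a formal negative charge and carries no substituent. The five atoms C2, C3, C6, N5 and N8 make up an open chain with C2 and N8 at its ends. The new bond C2-N8 forms, and the chain closes to a five-membered ring. C2-C3 drops to a single bond, and C2 becomes a ring methylene between C3 and N8. C3-C6 rises to a double bond, and N5-C6 drops to a single bond. In the product, neither N5 nor N8 has a formal charge. As its zero a barrier has the reactant at its lowest located minimum; nothing was optimised in a solvent model: the gas-phase geometries are kept, and the energy in such a model is computed on them as they are; the barriers told here are electronic energies, all at B3LYP-D3(BJ)/def2-SVP. This step's barrier stands at 28.8 kcal/mol in a conductor-like polarizable continuum model of acetonitrile and at 28.6 kcal/mol in the SMD (solvation model based on density) continuum model of acetonitrile; the shift with the change of model is -0.2 kcal/mol. Across the 97 steps counted in this class, eight of ten shifts lie from -0.7 kcal/mol to -0.3 kcal/mol, around a median of -0.6 kcal/mol; this step belongs to those counted and lies above that span. Where a further step of this class comes in, take 0.6 kcal/mol off the value in the conductor-like model of acetonitrile, and the result estimates that step's barrier in the SMD model of acetonitrile, in most cases within 0.3 kcal/mol, the span's greatest distance from the median; the margin tells how well the one model's barrier can stand in for the other's, nothing on either model's accuracy. This step's barrier by the rule is 28.8 kcal/mol less 0.6 kcal/mol, which is 28.2 kcal/mol; in the SMD model of acetonitrile the calculation finds 28.6 kcal/mol; the two lie 0.4 kcal/mol apart, outside the margin; without the 0.6 kcal/mol of the rule the gap is 0.2 kcal/mol, the smaller of the two: here the 0.6 kcal/mol takes the estimate further off.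

How often such an estimate holds was counted on some computed cases of the class; for further cases it may hold less often.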